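Student: How high does the barrier come out when a hydroxyl group is traded across a carbon-carbon single bond, and how does the transition state look?

On seeing the structures, the forecaster thought of an exchange among four atoms that trades two single bonds for two others. Let me set the scene before we go on with that reasoning. The two molecules are `N[OH:2]` and `[H]/N=[CH:5]\[CH:9](C)C`, and partner A is `N[OH:2]`, which bears O2 and H2, and partner B is `[H]/N=[CH:5]\[CH:9](C)C`, which bears C5 and C9. In the drawn reaction C5-O2 forms and C9-H2 forms, while O2-H2 breaks and C9-C5 breaks. The products are `CCC` and `[H]/N=C\ON`. The reacting atoms close a ring of four atoms at the transition state.

The forecaster reasoned that nothing would be gained in the count of bonds, so that no new pi bond would push the step along. It reasoned that the four atoms would have to lie almost in one plane while the hydrogen crosses the ring. The forecaster argued that the carbon-carbon bond would get no help from a lone pair or a pi system as it stretches. In the forecaster's view the imine nitrogen should make C5 somewhat open to attack by oxygen, and the amino group should add some electron density to O2. The forecaster judged that C9 would receive no such help. A barrier above that of ordinary polar additions was therefore expected. For the geometry, the forecaster reasoned that the oxygen would have to come close to C5 for the hydrogen to reach C9, so that the new carbon-oxygen bond should be advanced yet incomplete. The hydrogen was expected roughly midway between O2 and C9, with the bond to oxygen only partly broken. Since making and breaking were both pictured as partway along, and the overall energy change was thought to be small, the forecaster concluded that the transition state would be central.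

Now to the calculation, geometry to begin with. For the oxygen's approach to the imine carbon, the optimised saddle point has a C5-O2 distance of 1.96 Å at the transition state, against a C5-O2 distance of 1.37 Å at the product end of the path. The blind forecast of 1.85 Å for C5-O2 at the transition state came out 0.11 Å too short, which counts as a hit. The bond that carries the hydrogen starts from an O2-H2 distance of 0.98 Å at the reactant end of the path and stands at an O2-H2 distance of 1.32 Å at the transition state. On this length, the forecast of 1.30 Å for O2-H2 came out 0.02 Å too short, which counts as a hit. The other two ring bonds show a C9-H2 distance of 1.36 Å and a C9-C5 distance of 2.09 Å.

How far have the bonds come? A word on terms: by bond order is meant the Wiberg bond order in the IAO basis, by charge the IAO charge, at B3LYP-D3(BJ)/def2-SVP. Among the breaking bonds, C9-C5 has made 66% of its change in bond order at the transition state and O2-H2 has made 60% of its change in bond order. Among the forming bonds, C9-H2 has made 39% of its change in bond order and C5-O2 has made 32% of its change in bond order. Over the whole ring, the four forming and breaking bonds have made 49% of their change in bond order on average. As to where the saddle point lies on the path, the blind forecast that the transition state would be central holds: this is a central transition state.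

That leaves the energy. Here energies are given in electronic energy at ωB97M-V/def2-TZVP//B3LYP-D3(BJ)/def2-SVP in the gas phase, unless something else is named, and a barrier is counted from the complex of the two partners. Between the two ends the calculation finds a reaction energy of 2.0 kcal/mol in electronic energy between the minima at the two ends of the path at ωB97M-V/def2-TZVP//B3LYP-D3(BJ)/def2-SVP in the gas phase. Bending the molecules into shape takes 35.9 kcal/mol of electronic energy to distort partner A into its transition-state shape at B3LYP-D3(BJ)/def2-SVP in the gas phase. The other molecule needs 52.3 kcal/mol of electronic energy to distort partner B into its transition-state shape at B3LYP-D3(BJ)/def2-SVP in the gas phase. Set against these stands an electronic interaction energy of -15.8 kcal/mol between the two distorted partners at the transition state at B3LYP-D3(BJ)/def2-SVP in the gas phase. Another functional yields a 90.7 kcal/mol barrier in electronic energy above the complex of the two partners at M06-2X/def2-TZVP//B3LYP-D3(BJ)/def2-SVP in the gas phase. The climb itself comes out as a 90.9 kcal/mol barrier in electronic energy above the complex of the two partners at ωB97M-V/def2-TZVP//B3LYP-D3(BJ)/def2-SVP in the gas phase. The blind forecast of 72.0 kcal/mol for the barrier in electronic energy above the complex of the two partners at ωB97M-V/def2-TZVP//B3LYP-D3(BJ)/def2-SVP in the gas phase came out 18.9 kcal/mol too low.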